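The bonds to be made in `Cl[C:3]#[N+:9][N-:8]c1ccccc1.CO[CH:4]=[CH2:2]>>CO[C@@H:4]1[N:8](c2ccccc2)[N:9]=[C:3](Cl)[CH2:2]1` are two, C3-C2 and N8-C4, and none has to break outright: the triple bond C3-N9 becomes a double bond, and the double bond C2-C4 drops to a single bond. The step drawn here, read from left to right, is a 1,3-dipolar cycloaddition of a nitrile imine to an alkene.

What does the chlorine-bearing molecule bring? It brings a chain of three reacting atoms: C3, N9 and N8. C3 carries a chlorine atom and is joined by the triple bond to N9, which bears a formal plus charge. N8 bears a formal minus charge and a phenyl group.

What does the alkene bring? It brings two carbons joined by the double bond. C4 carries a methoxy group and one hydrogen. C2 is a methylene end with two hydrogens and no other group.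

Which end meets which? The labels pair C3, the chlorine-bearing carbon, with the methylene end C2. They pair N8, the phenyl-bearing nitrogen, with C4, the methoxy-bearing carbon. At the saddle point, C3, N9, N8, C4 and C2 form a ring of five atoms.

What is new in the product? The product holds a five-membered ring, closed by the new bonds C3-C2 and N8-C4, and it has no formal charges. C3 now bears its chlorine on a ring double bond to N9, C2 is a ring methylene, and C4, bearing methoxy and hydrogen, is a stereocentre as drawn.

Both barriers are electronic energies in the gas phase, counted from the complex of the two partners, on geometries from B3LYP-D3(BJ)/def2-SVP. The barriers here count from the complex to which the two molecules first bind: at B3LYP-D3(BJ)/def2-SVP it lies 6.7 kcal/mol below them, and from them the barrier would read -1.3 kcal/mol, a negative number. One caution: in a basis of this size each partner borrows the other's basis functions once the two are close, which lowers the complex and the transition state by a few kcal/mol against the separated molecules (basis-set superposition).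

This step's barrier reads 5.4 kcal/mol at B3LYP-D3(BJ)/def2-SVP and 9.1 kcal/mol at ωB97M-V/def2-TZVP, a move by +3.7 kcal/mol. In its class, 285 steps computed alike, the same change comes to +1.8 kcal/mol in the median and to between +0.5 kcal/mol and +3.1 kcal/mol in eight of ten: this step lies over the upper end of that span. Add the class's median to a barrier at B3LYP-D3(BJ)/def2-SVP: in eight of ten or more of these steps the sum lay within 1.3 kcal/mol of the barrier at ωB97M-V/def2-TZVP; on a next step of the class allow for as much. For this step the sum is 7.2 kcal/mol and the barrier at ωB97M-V/def2-TZVP 9.1 kcal/mol: 1.9 kcal/mol apart, outside the allowance; with nothing added the two barriers lie 3.7 kcal/mol apart; this step is one of the 285 steps counted.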